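`C[S@@:5]([CH2:6][CH:7]=[CH2:1])=[N:4]S(=O)(=O)C1CC1`

A: S5 carries a methyl group, an allyl chain through C6, and N4 by a double bond, and N4 carries the cyclopropylsulfonyl group. The step as drawn is `C[S@@:5]([CH2:6][CH:7]=[CH2:1])=[N:4]S(=O)(=O)C1CC1>>C[S:5][N:4](S(=O)(=O)C1CC1)[CH2:1][CH:7]=[CH2:6]`.

B: What kind of step is that?

A: As drawn, from left to right, this step is a [2,3] rearrangement of an allyl sulfilimine to an N-allyl sulfenamide.

B: Which bonds change?

A: C1-N4 forms and C6-S5 breaks. C1-C7 drops to a single bond, and C7-C6 rises to a double bond.

B: What would one expect for the climb from the structures alone?

A: The forecaster reasoned that the barrier would be a contest between stretching the carbon-sulfur bond and making the carbon-nitrogen bond. It thought the allylic bond to sulfur was comparatively weak and long. The forecaster judged that the cyclic geometry should be easily reached because sulfur is large. The sulfonyl group would drain the nitrogen lone pair, but the nitrogen should stay a competent nucleophilic end. The forecaster concluded that these features would keep the barrier down.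

B: And the overall balance?

A: The forecaster argued that the ylide-like sulfur-nitrogen linkage of the reactant was intrinsically weak. The product should gain an ordinary sulfur-nitrogen single bond and a normal carbon-nitrogen bond in place of a weak carbon-sulfur bond. The forecaster reasoned that the sulfonyl group would stabilise the nitrogen lone pair in the product. The forecaster concluded that the step would be downhill.

B: So how high is the climb?

A: The setting, unless another is named: electronic energy, ωB97M-V/def2-TZVP//B3LYP-D3(BJ)/def2-SVP, the gas phase, with a barrier measured from the reactant at its lowest located minimum. The calculation finds a barrier of 23.9 kcal/mol at ωB97M-V/def2-TZVP//B3LYP-D3(BJ)/def2-SVP in the gas phase, in electronic energy, above the reactant at its lowest located minimum. The blind forecast of 19.0 kcal/mol for the barrier in electronic energy above the reactant at its lowest located minimum at ωB97M-V/def2-TZVP//B3LYP-D3(BJ)/def2-SVP in the gas phase turned out 4.9 kcal/mol too low.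

B: What happens to that number as the vibrational terms come in?

A: First comes a barrier of 23.2 kcal/mol at ωB97M-V/def2-TZVP//B3LYP-D3(BJ)/def2-SVP in the gas phase, in electronic energy with zero-point energy, above the reactant at its lowest located minimum. After it comes a barrier of 22.8 kcal/mol at ωB97M-V/def2-TZVP//B3LYP-D3(BJ)/def2-SVP in the gas phase, in enthalpy, above the reactant at its lowest located minimum.

B: And what is the free energy of activation?

A: It is the height that governs the rate constant of a step once thermal motion is counted. The harmonic treatment brings a barrier of 24.4 kcal/mol at ωB97M-V/def2-TZVP//B3LYP-D3(BJ)/def2-SVP in the gas phase, in free energy (harmonic, 1 atm), above the reactant at its lowest located minimum. Beside it stands a barrier of 24.4 kcal/mol at ωB97M-V/def2-TZVP//B3LYP-D3(BJ)/def2-SVP in the gas phase, in free energy (harmonic, 1 M), above the reactant at its lowest located minimum.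

B: And with the low modes handled differently?

A: That treatment brings a barrier of 24.0 kcal/mol at ωB97M-V/def2-TZVP//B3LYP-D3(BJ)/def2-SVP in the gas phase, in free energy (low modes after Grimme, 1 atm), above the reactant at its lowest located minimum. Its counterpart at the other standard state is a barrier of 24.0 kcal/mol at ωB97M-V/def2-TZVP//B3LYP-D3(BJ)/def2-SVP in the gas phase, in free energy (low modes after Grimme, 1 M), above the reactant at its lowest located minimum.

B: From where else can the count start?

A: The path has a starting minimum of its own, and from it comes a barrier of 23.9 kcal/mol at ωB97M-V/def2-TZVP//B3LYP-D3(BJ)/def2-SVP in the gas phase, in electronic energy, above the minimum at the reactant end of the path.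

B: Where does the step lead?

A: The geometry level gives a -25.0 kcal/mol reaction energy at B3LYP-D3(BJ)/def2-SVP in the gas phase, in electronic energy, between the minima at the two ends of the path. The step has a -16.6 kcal/mol reaction energy at ωB97M-V/def2-TZVP//B3LYP-D3(BJ)/def2-SVP in the gas phase, in electronic energy, between the minima at the two ends of the path. The calculation also holds a -16.6 kcal/mol reaction energy at ωB97M-V/def2-TZVP//B3LYP-D3(BJ)/def2-SVP in the gas phase, in electronic energy, between the reactant and the product, each at its lowest located minimum. The blind forecast of -25.0 kcal/mol for the reaction energy in electronic energy between the reactant and the product, each at its lowest located minimum at ωB97M-V/def2-TZVP//B3LYP-D3(BJ)/def2-SVP in the gas phase turned out 8.4 kcal/mol too low.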